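`[RhH:1]<-1(<-[P](C)(c2ccccc2)C)(<-[C-]#[O+])(<-[C-:5]#[O+])<-[CH2:4]=[CH:3]1[C@](Cl)(CBr)CC[C@H](C(C)(C)Cl)Br`

The organic partner is a terminal alkene held side-on on Rh1 through C3 and C4. C3 bears a quaternary carbon carrying chlorine and a bromomethyl arm, and an ethylene link runs from that carbon to a carbon bearing bromine and a tertiary carbon with chlorine and methyl groups. The step reads: `[RhH:1]<-1(<-[P](C)(c2ccccc2)C)(<-[C-]#[O+])(<-[C-:5]#[O+])<-[CH2:4]=[CH:3]1[C@](Cl)(CBr)CC[C@H](C(C)(C)Cl)Br>>[Rh:1](<-[P](C)(C)c1ccccc1)([C@@H:3]([C@](CC[C@H](C(C)(Cl)C)Br)(Cl)CBr)[CH3:4])(<-[C-:5]#[O+])<-[C-]#[O+]`.

As drawn, the step is an insertion of an alkene into a rhodium-hydrogen bond that gives the branched alkyl. Beside the alkene and H1, the ligands of Rh1 at the start include dimethylphenylphosphine and two carbon monoxide ligands. An arrow in the drawing shows a ligand atom that lends electrons to the metal, and arrows from neighbouring carbons stand for one side-on hold. As drawn, C4-H1 forms, and Rh1-H1 and Rh1-C4 break. At the start the alkene lies across the line from Rh1 to H1, so its turn is part of the climb. OrbMol v2 (a neural network potential) provided both geometries and energies. Forms with the ligands rearranged were not computed.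

Given the structures, the kind of step and a remark on the starting form, and no number, the forecaster read the start as a crowded, electron-saturated metal hydride whose alkene first had to rotate until C3 and C4 lay roughly in plane with H1, at some cost, as the competing carbonyls weakened the back-donation from the metal. The hydride was then to move to the terminal carbon C4 while C3 stayed on the metal. The forecaster judged this branched path the harder one, with the very bulky quaternary carbon kept near the metal and its phosphine. Yet the carbonyls loosened the hold on the alkene and the hydride was mobile, which in its view kept the barrier moderate. The product it pictured as an electron-poorer alkyl, perhaps helped by a weak contact with a neighbouring hydrogen or halogen, with new carbon-hydrogen and metal-carbon bonds in place of the metal-hydrogen bond and the alkene hold, and with crowding relieved by the lost coordination site. A hindered secondary alkyl and the falling electron count led it to only a modest downhill change. It pictured the saddle as fairly early, with H1 staying near the metal, its bond stretched only slightly, and C4 still far from H1.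

The calculation now sets figures against these reasons. OrbMol v2 approximates ωB97M-V/def2-TZVPD, and a small network taught at this level on like steps corrected the electronic energies. Zero-point energy is missing from the electronic energies, while a hydrogen moves in this step. Barriers start from the first minimum, as gas-phase electronic energy. The path passes through a saddle point 15.0 kcal/mol above the start. The barrier belongs to one starting conformer. On the barrier the forecaster said 14.0 kcal/mol, which is 1.0 kcal/mol too low. The second minimum sits 4.4 kcal/mol below the first, and on the end minus the start the forecaster gave -5.0 kcal/mol, which is 0.6 kcal/mol too low.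

The passage of the hydrogen can be followed atom by atom. Rh1-C4 reads 2.23 Å at the top, and Rh1-C3 reads 2.13 Å at the top. C3-C4 moves from 1.40 Å at the outset to 1.43 Å at the top and to 1.53 Å at the finish. The angle C3-Rh1-H1 measures 77° at the top, and the angle Rh1-H1-C4 measures 88° at the top. At the outset Rh1-C5 is 1.93 Å, at the top 1.90 Å. Rh1-H1 goes from 1.56 Å at the outset to 1.62 Å at the top, and for Rh1-H1 in the transition state the guess, 1.62 Å, equals what was computed. At the top C4-H1 is 1.60 Å, at the finish 1.09 Å, and on C4-H1 at the saddle the forecaster gave 1.70 Å, which is 0.10 Å too long.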